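On seeing `O=C1CC([CH2:2][C@@H:1]([O:8][C:6](=[O:7])C)[C@@H]2[C@@H](O)[C@@H](C)C[C@@H](C)C2)CC(=O)N1>>C[C:6](=[O:8])[OH:7].N1C(=O)CC(/[CH:2]=[CH:1]/[C@H]2C[C@@H](C[C@@H]([C@@H]2O)C)C)CC1=O`, the forecaster pictured one step in which the carbonyl oxygen O7 would reach over to H2 on C2. The reaction is a loss of acetic acid from an acetate. The acetate sits on C1, which also bears the cyclohexane ring, and C2 joins C1 to the imide ring.

The forecaster reasoned that cleavage of the carbon-oxygen bond would run ahead of the proton transfer. It reasoned that C1 would therefore carry appreciable cationic character and that the acetate unit would carry negative charge. The forecaster expected the ring on C1 to stabilise that positive charge about as well as other secondary alkyl groups would. The forecaster judged C2 to be an unactivated methylene. The imide ring one carbon further off should slightly acidify H2, and it should have little effect overall. The forecaster thought that the tight cyclic arrangement would freeze a few rotors, and it thought that the loosening carbon-oxygen bond would compensate. The free energy barrier should therefore differ only slightly from the enthalpy needed. The forecaster inferred one value for the barrier from these points.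

For the transition state, the forecaster expected H2 to stand roughly central between C2 and O7. The forecaster reasoned that the cleavage would bring the proton close to O7, short of full transfer. It guessed one and the same length for C2-H2 and O7-H2, with both clearly stretched.

The neural network potential OrbMol v2 gave both geometries and energies. The potential approximates ωB97M-V/def2-TZVPD. A small network taught on like steps at the potential's target DFT level adjusted the electronic energies and left the geometries unchanged. Counting starts at the minimum at the start of the path, in gas-phase free energy (298 K and 1 atm, low modes treated after Grimme).

The height of the step comes first. The computation yields a barrier of 38.9 kcal/mol; the blind guess of 44.0 kcal/mol for the barrier proved 5.1 kcal/mol too high. For the step as a whole, the computed figure is an energy change of 0.1 kcal/mol, between the minima at either end, the products lying together as one complex. One starting conformer lies behind the barrier.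

Next comes the carbon-oxygen bond, with O8-C1 of length 1.46 Å at the reactant end and O8-C1 measuring 2.03 Å at the saddle point. GFN2-xTB supplied the bond orders, of Wiberg's kind. The saddle point shows an O8-C1 bond order of 0.29 at the saddle point, beside a C1-C2 bond order of 1.38. Within the acetate unit, the same structure has a C6-O7 bond order of 1.41 and a C6-O8 bond order of 1.50. Around the moving hydrogen, the optimised structure shows a C2-H2 bond order of 0.46 and an O7-H2 bond order of 0.35.

Now the distances to H2. The reactant has C2-H2 measuring 1.09 Å at the reactant end of the path, and the saddle point has C2-H2 of length 1.31 Å at the transition state. The guess of 1.30 Å for C2-H2 turned out 0.01 Å too short. On the oxygen side, the product has O7-H2 measuring 0.98 Å at the product end of the path, and the saddle point has an O7-H2 separation of 1.32 Å in the transition state. The guess of 1.30 Å for O7-H2 lay 0.02 Å too short. The thermal terms stem from the potential without the correction.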